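Let us put on the board what the forecaster could see, and what stayed hidden from it. It could see the acid `[CH3:8]/[C:3](=C\C(C)(N)N)[C:6](=[O:5])O`, the two fragments `[H]/[O+]=[C-]\O` and `C=C=CC(C)(N)N`, and the list of bonds that change. It saw no length, no energy and no bond order from the calculation.

We read the drawing together. C3 carries the carboxyl carbon C6 and the methyl carbon C8. O5 is the carbonyl oxygen on C6, and H8 is one of the methyl hydrogens on C8. In the step, C6-C3 breaks, C8-H8 breaks and O5-H8 forms. The reacting atoms H8, C8, C3, C6 and O5 make a ring of five atoms. C3 and C8 end up in the cumulated diene, and C6 leaves with its two oxygens.

Now the forecast. The forecaster reasoned that losing the carboxyl group as a carbene fragment should be very costly. It thought that the carbon with the two amino groups could help neither C6 nor the departing hydrogen. The forecaster argued that the ring of five atoms would force a bent bridge for the moving hydrogen, and that this should push the barrier up further. From the costly products it expected a transition state that looks like them. The forecaster pictured H8 closer to O5 than to C8 at that point.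

We turn to the geometry that the calculation gives. At the start we have C6-C3 at 1.49 Å at the reactant end of the path and C8-H8 at 1.10 Å. The saddle point shows 1.06 Å for O5-H8 and 2.25 Å for C6-C3 and 1.68 Å for C8-H8 at the transition state. At the far side we find O5-H8 at 0.98 Å at the product end of the path. The mode that carries the molecule over the top has a single imaginary frequency of 407i cm-1, and of the stretching of the three forming and breaking bonds in the imaginary mode, C8-H8 makes up 67%.

How far have the bonds gone? A word on the bookkeeping: bond orders are Wiberg bond orders in the IAO basis and charges are IAO charges, at B3LYP-D3(BJ)/def2-SVP. For the hydrogen, C8-H8 has covered 83% of the way to its product bond order at the transition state, and O5-H8 has covered 80% of the way to its product bond order. On the pair, along the path C8-H8 and O5-H8 change together. For the carbon-carbon bond, C6-C3 has covered 71% of the way to its product bond order at the transition state. Across the set, on average the three forming and breaking bonds stand at 78% of their change in bond order. The carbon that leaves carries a charge of 0.51 e on C6 at the reactant end of the path and a charge of 0.22 e on C6 at the transition state. As for the course of the reaction, the path has a single stage.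

Now we need the height of the climb. For the convention, the level is ωB97M-V/def2-TZVP//B3LYP-D3(BJ)/def2-SVP in the gas phase and the energies are given in electronic energy, unless something else is named; a barrier is counted from the minimum at the reactant end of the path. The calculation gives a barrier of 92.2 kcal/mol in electronic energy above the minimum at the reactant end of the path at ωB97M-V/def2-TZVP//B3LYP-D3(BJ)/def2-SVP in the gas phase. How does that number stand across methods? We find that the same saddle point gives a barrier in electronic energy above the minimum at the reactant end of the path in the gas phase of 92.8 kcal/mol at B3LYP-D3(BJ)/def2-SVP, 92.2 kcal/mol at M06-2X/def2-TZVP and 92.2 kcal/mol at ωB97M-V/def2-TZVP. For the fragments the calculation gives a reaction energy of 75.5 kcal/mol in electronic energy between the minima at the two ends of the path at ωB97M-V/def2-TZVP//B3LYP-D3(BJ)/def2-SVP in the gas phase.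

We go through the forecast item by item. On the barrier: the blind forecast of 70.0 kcal/mol for the barrier in electronic energy above the minimum at the reactant end of the path at ωB97M-V/def2-TZVP//B3LYP-D3(BJ)/def2-SVP in the gas phase came out 22.2 kcal/mol too low. On the place of the saddle point: the blind forecast that the transition state would be late holds: the saddle point is late. On the new bond to oxygen: the blind forecast of 1.20 Å for O5-H8 at the transition state came out 0.14 Å too long, which counts as a hit. On the bond from the methyl carbon to hydrogen: the forecast of 1.45 Å for C8-H8 came out 0.23 Å too short.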